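Take the reaction `c1ccc(C[N:8]=[N+:1]=[N-:7])cc1.C[C:5]1=[CH:3]C1>>C[C@@:5]12C[C@@H:3]1[N:7]=[N:1][N:8]2Cc1ccccc1`: you have two bonds to make, N8-C5 and N7-C3. What has to give way? No bond is lost outright. N8-N1 drops to a single bond, and C5-C3 drops to a single bond.

As drawn, from left to right, this step is a 1,3-dipolar cycloaddition of an azide to an alkene.

What are these molecules? On the left you have benzyl azide, a chain of three nitrogens, N8, N1 and N7. N8 carries the benzyl group through its methylene carbon, N1 stands in the middle, and N7 is the open end of the chain. As drawn, N1 bears a formal positive charge and N7 a formal negative charge. Beside it stands a methyl-substituted cyclopropene, a three-membered ring of C5, C3 and one methylene carbon, with the double bond between C5 and C3.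

What do the reacting atoms carry? Go through them one at a time. C5 bears the methyl group and has no hydrogen. C3 bears one hydrogen. Each of the two is also joined to the ring methylene carbon, the atom next to both of them. On the azide, N8 bears the benzyl group and N7 bears no group at all.

Which end goes to which carbon? In the drawn product, N8, the nitrogen with the benzyl group, is joined to C5, the carbon with the methyl group. N7, the open end, is joined to C3, the carbon with the hydrogen. N1 forms no bond to carbon.

Now read the right-hand side, `C[C@@:5]12C[C@@H:3]1[N:7]=[N:1][N:8]2Cc1ccccc1`, atom by atom. C5 has four neighbours: the methyl carbon, the ring methylene carbon, C3 and N8. C3 has the hydrogen, the ring methylene carbon, C5 and N7. N8 has the benzyl methylene carbon, N1 and C5. The three-membered ring is still there, and a new ring runs through C5, N8, N1, N7 and C3, with the two rings sharing C5-C3. The formal charges of the azide are gone from the drawing. The benzyl group and the methyl group stay where they were.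

And between the two ends? At the saddle point the reacting atoms form a ring of five atoms.

How far a bond has come means the share that it has made of its change in Wiberg bond order between the path's two ends; energies are electronic, at B3LYP-D3(BJ)/def2-SVP, in the gas phase, counted from the complex of the two partners. The barrier comes to 15.4 kcal/mol, the reaction energy to -47.7 kcal/mol. At the saddle point N8-C5 measures 2.29 Å (bond order 0.23) and N7-C3 measures 2.22 Å (bond order 0.28). At the saddle point the two forming bonds have come 25% of their way on the mean; its class, 434 steps computed alike, has a median of 35%, with eight of ten from 26% to 39%: this step lies at the lower edge of that span, within a point of its end. Cut in two at their median reaction energy, -21.0 kcal/mol, these steps part so: the more downhill half has its saddle points at a median of 34%, the other half at 37%: in this class the bonds have come less far at the saddle points of the more downhill steps; this step is of the more downhill half. Its class beside two others computed alike, in the order of their median reaction energies; each gives that median and the median of how far the bonds have come at the saddle points: a retro-Diels-Alder loss of dinitrogen from a 3,6-dihydropyridazine to a diene, 274 steps: -31.5 kcal/mol, 38%; this step's class, 434 steps: -21.0 kcal/mol, 35%; a [1,7]-sigmatropic hydrogen shift, 67 steps: -3.7 kcal/mol, 49%. A next step of this step's class has 9 points to allow for around the class's median: eight of ten or more of its steps keep within that; less far the more downhill that next step is.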